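`O=[C:7]1[O:8][CH2:1][CH:4]=[CH:6][C@H:2]1C(F)F>>O=[C:7]=[O:8].FC(F)/[CH:2]=[CH:6]\[CH:4]=[CH2:1]`

`O=[C:7]1[O:8][CH2:1][CH:4]=[CH:6][C@H:2]1C(F)(F)F>>O=[C:7]=[O:8].FC(F)(F)/[CH:2]=[CH:6]\[CH:4]=[CH2:1]`

Read from left to right, both reactions drawn here are of one class: each is a retro-hetero-Diels-Alder loss of carbon dioxide from a 3,6-dihydro-2-pyranone to a diene.

The single change between the two structures sits on C2: the difluoromethyl member carries a difluoromethyl group there, and the trifluoromethyl member carries a trifluoromethyl group. Everything else in the two starting molecules is the same. Each is a six-membered ring with one oxygen in it, a cyclic ester. Going round the ring, C7 is the carbonyl carbon, O8 is the ring oxygen of the ester, C1 is a methylene, C4 and C6 share the ring's carbon-carbon double bond, and C2 joins C6 to C7. The same bonds change in both reactions. Two bonds break, C2-C7 and C1-O8, and no bond forms between atoms that were apart. C2-C6 rises to a double bond, C4-C1 rises to a double bond, and C6-C4 drops to a single bond. O8-C7 rises to a double bond. The changed group stands directly on C2, one end of the breaking C2-C7 bond. The products are carbon dioxide, built from C7, O8 and the carbonyl oxygen, and an open-chain diene running C1, C4, C6, C2, with each member's group on its end carbon C2.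

Both members' barriers are counted from the reactant at its lowest located minimum; two barriers that lie 1.0 kcal/mol or less apart count as too close to call; each structure is the one optimised at B3LYP-D3(BJ)/def2-SVP, whatever the level of its energy; the barriers are told in electronic energy, in the gas phase.

For the difluoromethyl member the barrier at M06-2X/def2-TZVP is 54.7 kcal/mol, for the trifluoromethyl member it is 53.5 kcal/mol, a gap of 1.2 kcal/mol with the trifluoromethyl member as the lower.

The difluoromethyl member comes to a barrier of 53.3 kcal/mol at ωB97M-V/def2-TZVP, the trifluoromethyl member to one of 52.2 kcal/mol; between the two lies a gap of 1.1 kcal/mol, the trifluoromethyl member being the lower.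

The barriers move by -1.4 kcal/mol for the difluoromethyl member and by -1.3 kcal/mol for the trifluoromethyl member between M06-2X/def2-TZVP and ωB97M-V/def2-TZVP; with its sign, as the trifluoromethyl member's barrier less the difluoromethyl member's, the gap reads -1.2 kcal/mol and then -1.1 kcal/mol: a move of 0.1 kcal/mol.

Among 387 counted pairs that 306 reactions of the class form, barriers move by 1.5 kcal/mol in the median, gaps by 0.2 kcal/mol, each taken without its sign; in eight of ten pairs the gap moves by 0.4 kcal/mol at most; counted over the 255 pairs whose gap is called at M06-2X/def2-TZVP: the same order at ωB97M-V/def2-TZVP in 243, the other order in none, too close to call in 12; the count holds this pair too.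

If a further pair of this class is in question, what the gap is at M06-2X/def2-TZVP serves as the estimate at ωB97M-V/def2-TZVP, and 0.4 kcal/mol is what eight of ten keep within; against a gap's 0.2 kcal/mol, a barrier's own median move is 1.5 kcal/mol: twice as much or more; what is counted is how the change of level carries through a pair, not the error of either level.

This pair's own move of the gap, 0.1 kcal/mol, lies within the 0.4 kcal/mol of eight in ten; the order of the two holds, with the trifluoromethyl member the lower at M06-2X/def2-TZVP as at ωB97M-V/def2-TZVP.

How often such an estimate holds was counted on some computed cases of the class; for further cases it may hold less often.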